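`C[S:4]C(F)(F)F.C[C:6](=[O:8])[O:9][OH:3]`

Note to self, start from the atoms that react. S4 carries two carbon groups, a methyl group and a trifluoromethyl group, and it has no oxygen on it yet. O3 carries H3 and is bonded to O9, and O9 sits on C6, the carbonyl carbon of an acetyl unit. C6 also bears a methyl group and the double-bonded O8. The whole step as drawn: `C[S:4]C(F)(F)F.C[C:6](=[O:8])[O:9][OH:3]>>C[S@@:4](C(F)(F)F)=[O:3].C[C:6]([OH:8])=[O:9]`. As drawn, from left to right, this step is an oxidation of a sulfide or thiophene at sulfur by a peracid.

The sulfide has just the one sulfur, with two single bonds to carbon. The peracid is peracetic acid, and its reacting chain runs from O8 through C6, O9 and O3 to H3, with O3-O9 as the peroxide link. Neither reactant carries a formal charge, and neither does either product.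

Now the changes, read off both sides. S4-O3 forms, so sulfur takes the outer oxygen of the peroxide link, and O3-O9 breaks. O3-H3 breaks too, which leaves O3 with no hydrogen: it ends up double-bonded to S4 and bonded to nothing else. S4 now bears O3, the methyl group and the trifluoromethyl group, and the product is drawn with a defined configuration at sulfur. H3-O8 forms, so the hydrogen lands on the oxygen that was the carbonyl oxygen. O9-C6 rises to a double bond and C6-O8 drops to a single bond, which swaps the roles of the two oxygens on C6 and gives acetic acid. No bond within the trifluoromethyl group or either methyl group is among the changes.

Barriers from the separated molecules, in electronic energy, in the gas phase, on geometries optimised at B3LYP-D3(BJ)/def2-SVP. The barrier of this step: 16.7 kcal/mol at B3LYP/def2-SVP; 13.3 kcal/mol at B3LYP-D3(BJ)/def2-SVP; the move, -3.4 kcal/mol. Of its class 68 steps are computed alike: for them that move has a median of -3.8 kcal/mol, and eight of ten lie between -5.6 kcal/mol and -3.2 kcal/mol: this step lies inside that span. What to allow for on a next step of this class computed alike: 1.8 kcal/mol around the barrier at B3LYP/def2-SVP with the class's median added, as in eight of ten or more of these steps. For this step the sum is 12.9 kcal/mol and the barrier at B3LYP-D3(BJ)/def2-SVP 13.3 kcal/mol: 0.4 kcal/mol apart, within the allowance; without the median added the miss is 3.4 kcal/mol; this step is itself among the 68 steps counted.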